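`COc1cccc(/[C:4]([CH3:5])=[CH:6]/[CH:3]=[O:9])c1>>COc1cccc([C:4](=[CH2:5])/[CH:6]=[CH:3]\[OH:9])c1`

`CC(C)C/[C:4]([CH3:5])=[CH:6]/[CH:3]=[O:9]>>CC(C)C[C:4](=[CH2:5])/[CH:6]=[CH:3]\[OH:9]`

The pair shown is made of two reactions of a single class: each time, from left to right as drawn, a [1,5] sigmatropic shift of hydrogen from a methyl group, cis to the carbonyl group, to the oxygen of an enone or enal, giving a dienol.

Both reactions share one working part, the atoms H5, C5, C4, C6, C3 and O9, labelled alike in the 3-methoxyphenyl member and the isobutyl member. On the left-hand side of each stands an enal: C3 is the aldehyde carbon, double-bonded to O9, and it is joined to C6, which is double-bonded to C4. C4 carries the methyl carbon C5, and H5 is one of the three hydrogens on that methyl group. On the right-hand side of each stands a dienol, with a hydroxyl group at C3 and a terminal methylene at C4. The bond changes are the same for both members. H5-O9 forms and H5-C5 breaks. C5-C4 rises to a double bond and C6-C3 rises to a double bond; C4-C6 drops to a single bond and C3-O9 drops to a single bond. One group is changed from member to member: the remaining group on C4. In the 3-methoxyphenyl member it is a benzene ring, joined through a ring carbon, with a methoxy group at the meta position. In the isobutyl member it is a chain, joined through its methylene carbon and ending in a branch with two methyl groups. On both sides of each reaction this group stands directly on C4, an atom whose bonds change.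

Both reaction energies are defined alike: the difference between the reactant and the product, each at its lowest located minimum, with the left-hand side subtracted; which member has the lower, that is the more negative, reaction energy is said only for differences above 1.0 kcal/mol; the same structures, optimised at B3LYP-D3(BJ)/def2-SVP, are used for both kinds of energy, and the harmonic frequencies come from that level; the level B3LYP-D3(BJ)/def2-SVP and the gas phase are common to the four reaction energies; each free energy is that of ideal gases at 1 atm and 298.15 K.

In electronic energy the reaction energy of the 3-methoxyphenyl member is 8.3 kcal/mol and that of the isobutyl member 12.0 kcal/mol, so that the 3-methoxyphenyl member lies 3.7 kcal/mol lower.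

The 3-methoxyphenyl member's reaction energy in free energy amounts to 9.4 kcal/mol, the isobutyl member's to 13.4 kcal/mol; the two differ by 4.0 kcal/mol, with the 3-methoxyphenyl member the lower.

The difference, the isobutyl member's reaction energy less the 3-methoxyphenyl member's, is itself a reaction energy: that of a formal exchange, the isobutyl member's reaction run forwards and the 3-methoxyphenyl member's run backwards.

The shifts from electronic energy to free energy are +1.1 kcal/mol (the 3-methoxyphenyl member) and +1.4 kcal/mol (the isobutyl member); the difference reads +3.7 kcal/mol in electronic energy and +4.0 kcal/mol in free energy and so changes by 0.3 kcal/mol.

The count for this class covers 148 pairs built from 120 reactions: by size, reaction energies shift by 1.3 kcal/mol in the median and differences change by 0.3 kcal/mol; eight in ten differences change by no more than 0.5 kcal/mol; a lower member can be named in electronic energy in 89 pairs: in free energy the same member is lower in 77, the other in none, and the call is too close in 12; this pair was itself counted for the class.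

If a further pair from the class is to be judged, no correction is applied: the difference in electronic energy is taken over in free energy, and eight times out of ten that misses by 0.5 kcal/mol or less; the ranking is kept in 77 of 89 ranked pairs; one reaction energy alone shifts by 1.3 kcal/mol in the median, at least double the 0.3 kcal/mol of a difference; whether the harmonic treatment is right in itself, these counts do not say.

In this pair the difference changes by 0.3 kcal/mol, within the rule's 0.5 kcal/mol; the ranking is the same both times: the 3-methoxyphenyl member lies lower in electronic energy and in free energy.

How often such an estimate holds was counted on some computed cases of the class; for further cases it may hold less often.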